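`O=[N+]([O-])c1cc[c:9]([S@@+:3]([CH2-:2])[CH2:4][CH3:6])cc1`

Three groups sit on the sulfonium centre S3 as drawn: the methylene carbon C2, which bears a formal negative charge beside the formal positive charge on S3; an ethyl group attached through C4; and a benzene ring attached through C9, with a nitro group para to C9. The step as drawn is `O=[N+]([O-])c1cc[c:9]([S@@+:3]([CH2-:2])[CH2:4][CH3:6])cc1>>O=[N+]([O-])c1cc[c:9]([S:3][CH3:2])cc1.[CH2:4]=[CH2:6]`. The step drawn here, read from left to right, is an alpha',beta elimination of a free sulfonium ylide over five centres, the ylide carbon taking the beta hydrogen, giving an alkene and a sulfide. In the reactant `[CH2-:2][S@@+:3]([CH2:4][CH3:6])[c:9]1ccc([N+](=O)[O-])cc1`, C2 and C4 each bear two hydrogens, and C6 bears three, one of them H6. Two bonds break, H6-C6 and C4-S3, and one bond forms, H6-C2. C6-C4 rises to a double bond. The new H6-C2 bond gives the sulfide `[CH3:2][S:3][c:9]1ccc([N+](=O)[O-])cc1` a methyl group on S3, and neither S3 nor C2 carries a formal charge there. C4 and C6 leave as the alkene `C=C`, each bearing two hydrogens. The two barriers told here count from the reactant at its lowest located minimum; in this class one molecule passes through the saddle point; all at B3LYP-D3(BJ)/def2-SVP in the gas phase, the geometries and harmonic frequencies too. Vibrations keep half a quantum each even at absolute zero: the zero-point energy; its change on the way to the saddle point goes into the barrier. For this step the calculation gives 12.3 kcal/mol in electronic energy and 10.0 kcal/mol with zero-point energy: its correction is -2.3 kcal/mol. 62 of this class's steps give a median correction of -2.2 kcal/mol; their middle four fifths span -2.4 kcal/mol to -1.9 kcal/mol; the step told here lies inside that range. Taking 2.2 kcal/mol off the electronic barrier of each of these steps gave the one with zero-point energy to within 0.3 kcal/mol in at least four cases in five: the margin to keep. Checked on this step itself: 10.1 kcal/mol from the rule, 10.0 kcal/mol from the calculation, a distance of 0.1 kcal/mol, inside the margin. On the same geometries the more reliable ωB97M-V/def2-TZVP gives this step an electronic barrier of 20.6 kcal/mol.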